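Take the drawing first, and look at what sits on and next to the reacting atoms: `CO[B:1](OC)[CH2:6][C:5](c1ccoc1)=[O:8]>>CO[B:1](OC)[O:8][C:5](c1ccoc1)=[CH2:6]`. As drawn, from left to right, this step is a 1,3-shift of boron from carbon to oxygen in an alpha-boryl ketone. What is the molecule on the left? It is `CO[B:1]([CH2:6][C:5](=[O:8])c1ccoc1)OC`, a ketone. Its carbonyl carbon C5 carries a furan ring on one side and the methylene carbon C6 on the other. The furan is a five-membered ring with one oxygen. C6 bears two hydrogens and the boron atom B1, and you find two methoxy groups on B1. Trace the chain of B1, C6, C5 and O8: boron stands at one end and the carbonyl oxygen at the other. And the molecule on the right? It is `[CH2:6]=[C:5]([O:8][B:1](OC)OC)c1ccoc1`, a borate ester of the enol form of the ketone. Here C6 is a terminal methylene carbon, bonded to C5 as its only neighbour apart from its hydrogens. Boron has three oxygen neighbours, O8 and the two methoxy oxygens, and no carbon neighbour. What is new on the product side? The B1-O8 bond forms, and C6-C5 rises to a double bond. What is gone? The B1-C6 bond breaks, and C5-O8 drops to a single bond. The geometries come from B3LYP-D3(BJ)/def2-SVP and stay the same at both levels; the comparison is of electronic energies in the gas phase; reaction energies are differences between the reactant and the product, each at its lowest located minimum. This step's reaction energy is -13.1 kcal/mol at M06-2X/def2-TZVP and -8.9 kcal/mol at ωB97M-V/def2-TZVP: the reaction energy shifts by +4.2 kcal/mol. For this class (88 counted steps), shifts run from +2.5 kcal/mol to +3.7 kcal/mol in eight cases of ten, with a median of +3.2 kcal/mol; among those counted, this step lies over that span. For a further step of this class, the reaction energy at ωB97M-V/def2-TZVP is estimated as the one at M06-2X/def2-TZVP plus 3.2 kcal/mol; 0.7 kcal/mol is the margin, that span's farthest reach from its median; it is the shift's spread that the margin measures: how near either level comes to the true value is another matter. For this step the rule yields -13.1 kcal/mol plus 3.2 kcal/mol, that is -9.9 kcal/mol, against -8.9 kcal/mol at ωB97M-V/def2-TZVP, 1.0 kcal/mol away, outside the margin; without the median shift the two values lie 4.2 kcal/mol apart.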